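What does this step do to its two molecules, and how far apart do two kinds of calculation place its barrier?

Start with the drawing: `[H]/[N:3]=[CH:1]\N=C.C[CH:7](O)[NH2:9]>>[H]/[N:9]=[C:7](\C)O.C=N[CH2:1][NH2:3]`. In the imine on the left, C1 carries one hydrogen and a nitrogen that leads on to a methylene end, and C1 is doubly bonded to N3, which bears one hydrogen. In the amino alcohol, C7 carries a methyl group, a hydroxyl group, H7 and the amino nitrogen N9, which bears H9 and another hydrogen.

The steps of one class all share one pattern of changing bonds between the same elements; in this step a carbon-hydrogen bond forms, a hydrogen-nitrogen bond forms, a carbon-hydrogen bond breaks, a hydrogen-nitrogen bond breaks, a carbon-nitrogen single bond becomes a double bond and a carbon-nitrogen double bond becomes a single bond; the members are steps that start from two molecules, taken from a public data set and computed anew. The sorting looks at the changing bonds and at which of them share an atom, at nothing beyond in the molecules; the members hold up to 9 non-hydrogen atoms.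

Now read the labels across the arrow. H7 passes from carbon to carbon: C7-H7 breaks and H7-C1 forms. H9 passes from nitrogen to nitrogen: N9-H9 breaks and H9-N3 forms. C1-N3 drops to a single bond, and C7-N9 rises to a double bond. At the saddle point the reacting atoms form a ring of six atoms: C7, H7, C1, N3, H9 and N9. In the products, C7 bears its methyl and hydroxyl groups beside the new double bond to N9, C1 bears two hydrogens between two nitrogens, and N3 is an amino nitrogen.

Geometries from B3LYP-D3(BJ)/def2-SVP; on them electronic energies in the gas phase, barriers from the separated molecules. +10.2 kcal/mol: by so much this step's barrier moves from B3LYP-D3(BJ)/def2-SVP, 26.4 kcal/mol, to ωB97M-V/def2-TZVP, 36.6 kcal/mol. Its class, 33 steps computed alike, has a median of +10.6 kcal/mol for that change, with eight of ten from +10.0 kcal/mol to +12.0 kcal/mol: this step lies inside that span. What carries over to a next step computed alike is the barrier at B3LYP-D3(BJ)/def2-SVP plus the class's median, with an allowance of 1.4 kcal/mol, as an estimate of the barrier at ωB97M-V/def2-TZVP: eight of ten or more of the counted steps lay inside. On this step itself the barrier at B3LYP-D3(BJ)/def2-SVP lies 10.2 kcal/mol from the one at ωB97M-V/def2-TZVP; the median added brings it to 37.0 kcal/mol, 0.4 kcal/mol away: within the allowance. This step belongs to the 33 steps counted.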